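A: The forecaster thought of one concerted move on seeing `C[S@@:8](=[O:5])[CH2:4][CH2:9]CC#N>>C[S:8][OH:5].N#CC[CH:9]=[CH2:4]`. The step drawn here, read from left to right, is a sulfoxide syn elimination. O5 would take H9 from C9, and C4-S8 would break in the same move.

B: What height did it have in mind for the barrier, and on what grounds?

A: The forecaster reasoned that a step of this kind should be thermally accessible. It assumed that one molecule reorganising alone would pay a small entropy price. The forecaster thought that forming the cyclic arrangement should cost some conformational freedom. The cyanomethyl group on C9 was thought to ease the hydrogen transfer slightly. The forecaster expected that group to lower the barrier a touch.

B: And the bonds at the saddle point? What lengths did it have in mind?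

A: The forecaster pictured O5 as a good internal base. It reasoned that H9-C9 should be clearly stretched at the saddle point. The forecaster judged C4-S8 a long, soft bond. It expected that bond to stretch only moderately.

B: What look of the transition state came out of that reasoning?

A: The forecaster judged the electronic reorganisation to be balanced between the reactant side and the product side. It concluded that the transition state should be central.

B: Now the calculation, one item at a time. What happens to the bond that H9 leaves?

A: The calculation starts with H9-C9 at 1.10 Å at the reactant end of the path and reaches H9-C9 at 1.36 Å at the transition state. The forecast of 1.35 Å for H9-C9 is 0.01 Å shorter than the calculated value and counts as a hit.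

B: What does the other side of that hydrogen look like?

A: The computed structure has H9-O5 at 1.25 Å, and the path ends with H9-O5 at 0.97 Å at the product end of the path.

B: Now the carbon-sulfur bond that breaks.

A: Along the path it runs from C4-S8 at 1.87 Å at the reactant end of the path to C4-S8 at 2.40 Å at the transition state. The forecast of 2.30 Å for C4-S8 is 0.10 Å shorter than the calculated value and counts as a hit.

B: How high must the molecule climb to reach that geometry?

A: What follows is free energy (low modes after Grimme, 1 M) at ωB97M-V/def2-TZVP on geometries from B3LYP-D3(BJ)/def2-SVP in the gas phase wherever nothing else is named, with each barrier counted from the minimum at the reactant end of the path. For this step the calculation gives a barrier in free energy (low modes after Grimme, 1 M) above the minimum at the reactant end of the path at ωB97M-V/def2-TZVP//B3LYP-D3(BJ)/def2-SVP in the gas phase that comes to 30.4 kcal/mol. The blind forecast of 29.0 kcal/mol for the barrier in free energy (low modes after Grimme, 1 M) above the minimum at the reactant end of the path at ωB97M-V/def2-TZVP//B3LYP-D3(BJ)/def2-SVP in the gas phase lies 1.4 kcal/mol under the calculated value and counts as a hit.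

B: And the far end of the path?

A: The step carries a 9.5 kcal/mol reaction energy in free energy (low modes after Grimme, 1 M) between the minima at the two ends of the path at ωB97M-V/def2-TZVP//B3LYP-D3(BJ)/def2-SVP in the gas phase.

B: Which numbers describe the electrons on the way to the saddle point?

A: Charges are IAO charges and bond orders are Wiberg bond orders in the IAO basis, at B3LYP-D3(BJ)/def2-SVP. The sulfur atom shows a charge of 1.04 e on S8 at the reactant end of the path beside a charge of 0.64 e on S8 at the transition state. The oxygen atom shows a charge of -0.87 e on O5 at the reactant end of the path beside a charge of -0.68 e on O5 at the transition state.

B: And the atoms at the other end of the ring of moving bonds?

A: The migrating hydrogen has a charge of 0.15 e on H9 at the reactant end of the path beside a charge of 0.23 e on H9 at the transition state. The carbon that loses sulfur has a charge of -0.39 e on C4 at the reactant end of the path beside a charge of -0.27 e on C4 at the transition state.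

B: What do the bonds themselves look like at that point?

A: The computed saddle point has a bond order of 0.44 for H9-O5. Among the bonds that break, the bond order of H9-C9 at the transition state, 0.45, and that of C4-S8, 0.44, are about the same. Between the two carbons stands a bond order of 1.37 for C9-C4 at the transition state.

B: Is the motion of the atoms divided into parts?

A: Along the path the bonds change in one stage. For the hydrogen in transit, along the path H9-C9 and H9-O5 change together.

B: How far has each bond come at the saddle point?

A: H9-O5 has made 52% of its change in bond order at the transition state, and H9-C9 has made 54% of its change in bond order. For the carbon-sulfur bond, C4-S8 has made 48% of its change in bond order. On average the three forming and breaking bonds stand at 51% of their change in bond order. As for where the saddle point stands on the path, the blind forecast that the transition state would be central holds: the saddle point is central.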